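How high is the saddle point of this step, and where between its two ends does it stand?

The reaction as drawn is `Fc1ccc([N+:2]([BH3-:8])=[CH2:9])cc1>>Fc1ccc([N:2]([BH2:8])[CH3:9])cc1`. As drawn, from left to right, this step is a hydride shift from boron to carbon in the Lewis adduct of a borane and an imine. The step starts from the Lewis adduct of the borane and the imine, and the B-N bond stays; the saddle point and the path are computed here for that adduct alone, in the gas phase.

What has to change? On the left, N2 bears a positive formal charge and B8 a negative one. N2 is double-bonded to C9, a methylene end, and also carries the aromatic ring, with a fluorine on the ring carbon opposite. B8 holds three hydrogens, H8 among them. On the right both formal charges are gone, C9 has become a methyl group and B8 keeps two hydrogens. One bond forms, H8-C9, and one breaks, B8-H8. C9-N2 drops to a single bond.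

H8 starts on B8 and ends on C9, and both of these atoms are joined to N2, so the hydrogen crosses between two neighbours of one nitrogen. How long are the two bonds at the saddle point? The calculation starts from B8-H8 at 1.22 Å at the reactant end of the path. The saddle point, with a single imaginary frequency of 435i cm-1, has lengths of 1.99 Å for H8-C9 and 1.26 Å for B8-H8 at the transition state. The path ends with H8-C9 at 1.10 Å at the product end of the path.

Which of these two bonds carries the motion across the saddle point? H8-C9 makes up 98% of the stretching of the two forming and breaking bonds in the imaginary mode, and B8-H8 makes up 2% of the stretching of the two forming and breaking bonds in the imaginary mode.

The charges are IAO charges and the bond orders are of Wiberg's kind, in the IAO basis, at B3LYP-D3(BJ)/def2-SVP. How far, on that scale, has each bond come? H8-C9 has made 10% of its change in bond order at the transition state, and B8-H8 has made 18% of its change in bond order. On average the two forming and breaking bonds stand at 14% of their change in bond order. Where does that place the structure between the two ends? The saddle point is early.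

And the two bonds to N2? The saddle point has C9-N2 with a bond order of 1.50 at the transition state and B8-N2 with a bond order of 0.68. Does all this change come in one sweep or in separate parts? Along the path the bonds change in one stage.

What charge does the travelling hydrogen carry? The calculation places -0.04 e on H8 at the reactant end of the path and 0.01 e on H8 at the transition state. The receiving atom has -0.08 e on C9 at the reactant end of the path and 0.00 e on C9 at the transition state.

That leaves the energy. What follows is electronic energy at ωB97M-V/def2-TZVP on geometries from B3LYP-D3(BJ)/def2-SVP in the gas phase, with each barrier counted from the reactant at its lowest located minimum, wherever nothing else is named. How high is the climb to the saddle point? The step has a 26.9 kcal/mol barrier at ωB97M-V/def2-TZVP//B3LYP-D3(BJ)/def2-SVP in the gas phase, in electronic energy, above the reactant at its lowest located minimum.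

Where does the step end? Its two ends are separated by a -32.0 kcal/mol reaction energy at ωB97M-V/def2-TZVP//B3LYP-D3(BJ)/def2-SVP in the gas phase, in electronic energy, between the reactant and the product, each at its lowest located minimum.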